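Two bonds have to break in `FC(F)(F)[C@@H]1C[C@@H:9]2[N:6]=[N:5][C@H:4]1[CH:8]=[N:2]2>>FC(F)(F)[C@@H]1C[CH:9]=[N:2][CH:8]=[CH:4]1.[N:5]#[N:6]`: C4-N5 and N6-C9. As drawn, from left to right, this step is a retro-Diels-Alder loss of dinitrogen from the bicyclic adduct of an azine and an alkene. None of the atom pairs that are apart in the reactant has to be joined by a new bond; what remains to be done lies in the order of bonds that already exist. In the reactant, C4 and C9 are the two bridgeheads of the bicycle, and three bridges of two atoms each link them. One bridge is N5-N6, drawn as a nitrogen-nitrogen double bond. A second runs from C4 through C8 and N2 to C9, with N2-C8 drawn as a carbon-nitrogen double bond. The third consists of two carbons: the ring carbon that carries the trifluoromethyl group, bonded to C4, and a methylene carbon, bonded to C9. Any two of the bridges make up a six-membered ring with the bridgeheads. Removing the N5-N6 bridge leaves the other two as one six-membered ring, with N2 as its sole nitrogen. In that ring, C4-C8 rises to a double bond, C9-N2 rises to a double bond and N2-C8 drops to a single bond. The two nitrogens N5 and N6 leave as dinitrogen, drawn with a triple bond between them. The carbon with the trifluoromethyl group and the methylene carbon keep the bonds they have in the drawing.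

By bond order is meant the Wiberg bond order in the IAO basis. What follows is electronic energy at B3LYP-D3(BJ)/def2-SVP in the gas phase wherever nothing else is named, with each barrier counted from the minimum at the reactant end of the path. Where along the path does the transition state lie? The transition state comes at 27% of the stretch of the path in which the bonds change. Judged by how far the bond changes have come at the transition state, 39% on average (under 40% early, over 60% late), the transition state is early; the per cent of the stretch says where it lies on the way, which is another measure. How high is the barrier? The calculation gives a barrier of 7.7 kcal/mol in electronic energy above the minimum at the reactant end of the path at B3LYP-D3(BJ)/def2-SVP in the gas phase. Beside it stands a barrier of 11.5 kcal/mol in electronic energy above the minimum at the reactant end of the path at ωB97M-V/def2-TZVP//B3LYP-D3(BJ)/def2-SVP in the gas phase.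

Attention now goes to C4-N5 and N6-C9, the two bonds that tie the nitrogen bridge to the bridgeheads. 26% into the stretch of the path in which the bonds change, the electronic energy at B3LYP-D3(BJ)/def2-SVP in the gas phase stands at 7.7 kcal/mol above the minimum at the reactant end of the path; C4-N5 is 1.86 Å long (bond order 0.57), N6-C9 is 1.77 Å long (0.62). How far have C4-N5 and N6-C9 stretched further along the path? 75% into that stretch the energy stands at -12.3 kcal/mol; C4-N5 is 2.33 Å long (bond order 0.11), N6-C9 is 2.26 Å long (0.12). The point at 75% of that stretch is not the path's end: its energy stands 22.8 kcal/mol above the minimum at the product end of the path. The step as a whole has a -35.1 kcal/mol reaction energy in electronic energy between the minima at the two ends of the path at B3LYP-D3(BJ)/def2-SVP in the gas phase.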